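Start at the reactant end of the path, where you have two separate molecules and none of the new bonds exists yet. Here is the whole step as drawn: `C/[N:4]=[N+:3](\C)[N-:2]C(=O)C(F)(F)F.C[CH:9]=[CH2:8]>>C[N:4]1[N:3](C)[N:2](C(=O)C(F)(F)F)[CH2:8][C@@H:9]1C`. The step drawn here, read from left to right, is a 1,3-dipolar cycloaddition of an azimine to an alkene.

What do you see in the azimine, `C/[N:4]=[N+:3](\C)[N-:2]C(=O)C(F)(F)F`? A chain of three nitrogens. N4 carries a methyl group and is double-bonded to N3. N3 carries the second methyl group and the formal plus charge. N2 carries the formal minus charge and a carbonyl group with a trifluoromethyl group on it. And the alkene, `C[CH:9]=[CH2:8]`? C9 carries a methyl group and is double-bonded to C8, a methylene end.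

Now read the product, `C[N:4]1[N:3](C)[N:2](C(=O)C(F)(F)F)[CH2:8][C@@H:9]1C`. Which bonds are new? Two of them form: N4-C9 and N2-C8. Count the ring they close and you get five atoms: N4, N3, N2, C8 and C9. C9-C8 drops to a single bond, and so does N4-N3. The drawing leaves open how high the climb is and how the new bonds share the way.

Let us walk along the path. For every energy on the way, barriers are counted from the complex of the two partners; unless something else is named they are given in electronic energy, in the gas phase, at B3LYP-D3(BJ)/def2-SVP. For the bonds, the bond orders are of Wiberg's kind, in the IAO basis and the charges are IAO charges. Keep your eye on N4 and C9 on one side, N2 and C8 on the other. 27% into the stretch of the path in which the bonds change, the electronic energy at B3LYP-D3(BJ)/def2-SVP in the gas phase stands at 8.0 kcal/mol above the complex of the two partners; N4-C9 is 2.36 Å long (bond order 0.17), N2-C8 is 2.41 Å long (0.15). Where does the transition state lie? The transition state lies at 48% of the stretch of the path in which the bonds change. How high is it? The calculation finds a barrier in electronic energy above the complex of the two partners at B3LYP-D3(BJ)/def2-SVP in the gas phase that comes to 10.8 kcal/mol. Beside it stands a barrier in electronic energy above the complex of the two partners at ωB97M-V/def2-TZVP//B3LYP-D3(BJ)/def2-SVP in the gas phase that comes to 15.0 kcal/mol. How far have the bonds come at that point? Judged by how far the bond changes have come at the transition state, 36% on average (under 40% early, over 60% late), the transition state is early; the per cent of the stretch says where it lies on the way, which is another measure. Do N4-C9 and N2-C8 change together, or one after the other? Along the path N4-C9 and N2-C8 change together.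

Now look past the transition state, at the same two pairs of atoms, N4 with C9 and N2 with C8. 74% into the stretch of the path in which the bonds change, the electronic energy at B3LYP-D3(BJ)/def2-SVP in the gas phase stands at 1.4 kcal/mol above the complex of the two partners; N4-C9 is 1.83 Å long (bond order 0.72), N2-C8 is 1.86 Å long (0.68). The point at 74% of that stretch is not the path's end: its energy stands 37.7 kcal/mol above the minimum at the product end of the path. The whole step carries a reaction energy of -36.3 kcal/mol in electronic energy between the minima at the two ends of the path at B3LYP-D3(BJ)/def2-SVP in the gas phase.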